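The bonds to be made and broken are read off the reaction `C[Si](C)(C)[N:1]=[N+:3]=[N-:6].C[C:9]([N+](=O)[O-])=[CH2:4]>>C[Si](C)(C)[N:1]1[N:3]=[N:6][C@:9](C)([N+](=O)[O-])[CH2:4]1`, whose reacting atoms are N1, N3 and N6 of one molecule and C4 and C9 of the other. One molecule is trimethylsilyl azide: a chain of three nitrogen atoms with a silicon atom on N1, and that silicon bears three methyl groups. As drawn, N1 is double-bonded to N3 and N3 is double-bonded to N6, with a formal positive charge on N3 and a formal negative charge on N6. The other molecule is an alkene with a double bond between C4 and C9. C4 is a methylene end with two hydrogens, and C9 bears a methyl group and a nitro group. The two ends of the azide chain add across that double bond: N1-C4 forms at the methylene end and N6-C9 forms at the substituted carbon. In the same step C4-C9 drops to a single bond and N1-N3 drops to a single bond, and no bond breaks outright. The product holds a new ring of five atoms; N1 now carries three single bonds, C9 carries four substituents, and neither N3 nor N6 carries a formal charge.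

We have computed 35 reactions of this reaction's class ourselves and counted them into a card (a summary in numbers, counted over reactions of one class); as drawn, each of them is a 1,3-dipolar cycloaddition of an azide to an alkene; these reactions all pair an azide with 1,1-dicyanoethene or a 1,1-disubstituted alkene; the card takes, of each reaction, the path that bonds the substituted carbon of the alkene to the terminal nitrogen of the azide. Energies are electronic energies at ωB97M-V/def2-TZVP//B3LYP-D3(BJ)/def2-SVP in the gas phase; a barrier counts from the separated molecules. The card's barriers: median 17.1 kcal/mol; eight in ten from 15.1 kcal/mol to 22.0 kcal/mol. As an estimate for a member left out, the median of the others has a mean absolute error of 2.6 kcal/mol; for 51% of the members it lies within two kcal/mol. Without this reaction in the count the card's median, its estimate, is 16.9 kcal/mol. This reaction's calculated barrier is 18.0 kcal/mol. That lies inside the span of the card's middle eight tenths. At 1.1 kcal/mol too low, the estimate's miss is smaller than the card's mean error of 2.6 kcal/mol. At the saddle point, N1-C4: between 1.92 Å and 2.16 Å in eight of ten of the card's reactions, 2.04 Å by the card's estimate, 1.99 Å in the calculation; N6-C9: between 2.17 Å and 2.38 Å in eight of ten of the card's reactions, 2.27 Å by the card's estimate, 2.20 Å in the calculation. Of the two forming bonds, estimate and calculation have the same one as the longer: N6-C9.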